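`COC(=O)C[N:6]=[N+:5]=[N-:9].C/[CH:3]=[CH:4]/C>>COC(=O)C[N:6]1[N:5]=[N:9][C@H:4](C)[C@H:3]1C`

`COC(=O)C[N:6]=[N+:5]=[N-:9].C/[CH:4]=[CH:3]/C=O>>COC(=O)C[N:6]1[N:5]=[N:9][C@H:4](C)[C@H:3]1C=O`

Read from left to right, both reactions drawn here are of one class: each is a 1,3-dipolar cycloaddition of an azide to an alkene.

The single change between the two drawings sits on C3 of the alkene: the methyl member has a methyl group there, the formyl member a formyl group. The azide is the same molecule in both reactions: methyl azidoacetate, a chain of three nitrogens, N6, N5 and N9, with N6 attached to the methylene carbon next to the ester group. As drawn, N5 carries a formal plus charge and N9 a formal minus charge. Both alkenes are drawn trans about the C3-C4 double bond, and in both, C4 carries a methyl group. Two bonds form in each reaction, N6-C3 and N9-C4, and no bond breaks outright as drawn. N6-N5 drops to a single bond, and C3-C4 drops to a single bond. The changed group stands directly on C3, an atom that gains a bond to N6. Each product is a five-membered ring of N6, N5, N9, C4 and C3, with a double bond between N5 and N9 and the ester arm on N6.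

The geometries come from B3LYP-D3(BJ)/def2-SVP for both kinds of energy, the harmonic frequencies from the same level; every barrier below is computed at B3LYP-D3(BJ)/def2-SVP in the gas phase; the zero of both barriers is the separated molecules; a gap is called only where it is larger than 1.0 kcal/mol; to get the zero-point-corrected energy, the harmonic vibrations' zero-point energy is added to the electronic energy.

The methyl member comes to a barrier of 13.7 kcal/mol in electronic energy, the formyl member to one of 10.4 kcal/mol: the formyl member has the lower barrier, by 3.3 kcal/mol.

In the zero-point-corrected energy one finds a barrier of 15.0 kcal/mol for the methyl member and of 11.8 kcal/mol for the formyl member: the formyl member has the lower barrier, by 3.2 kcal/mol.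

The barriers move by +1.3 kcal/mol for the methyl member and by +1.4 kcal/mol for the formyl member between electronic energy and the zero-point-corrected energy; the gap between the two, counted as the formyl member's barrier less the methyl member's, changes from -3.3 kcal/mol to -3.2 kcal/mol, by 0.1 kcal/mol.

Over 837 counted pairs, made of 758 reactions of this class, barriers move by 1.2 kcal/mol in the median, gaps by 0.1 kcal/mol, each taken without its sign; in eight of ten pairs the gap moves by 0.2 kcal/mol at most; taken over the 487 pairs whose gap is called in electronic energy: the same order in the zero-point-corrected energy in 466, the other order in none, too close to call in 21; the class's count takes in this pair too.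

If a further pair of this class is in question, the gap in the zero-point-corrected energy is estimated as the gap in electronic energy, plus or minus 0.2 kcal/mol in eight cases of ten; the barriers themselves move at least twice as far: 1.2 kcal/mol in the median against 0.1 kcal/mol; none of these numbers says how accurate the harmonic treatment is.

This pair's gap moves by 0.1 kcal/mol, within the allowance of 0.2 kcal/mol; the formyl member has the lower barrier in electronic energy and in the zero-point-corrected energy alike: the order holds.

How often such an estimate holds was counted on some computed cases of the class; for further cases it may hold less often.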